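`FC(F)(F)[C:1]#[N+:7][S-:6].CS[CH:4]=[CH2:2]`

A trifluoromethyl group stands on C1 and a methylthio group on C4 in `FC(F)(F)[C:1]#[N+:7][S-:6].CS[CH:4]=[CH2:2]>>CS[C@@H:4]1[S:6][N:7]=[C:1](C(F)(F)F)[CH2:2]1`. The step drawn here, read from left to right, is a 1,3-dipolar cycloaddition of a nitrile sulfide to an alkene.

What does each molecule bring? In `FC(F)(F)[C:1]#[N+:7][S-:6]` the reacting chain runs from C1 through N7 to S6. C1 is triply bonded to N7 and carries no hydrogen; N7 bears a positive formal charge and S6, at the end of the chain, a negative one. In `CS[CH:4]=[CH2:2]` the double bond joins C4 and C2. C4 bears one hydrogen and the sulfur of the methylthio group, and C2 is a methylene end with two hydrogens.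

Which atoms of the two molecules become bonded? Two bonds form, and no bond breaks. C1-C2 is the new bond between the carbon of the chain and the methylene end. S6-C4 is the new bond between the terminal sulfur and the carbon that carries the methylthio group. The carbon with the trifluoromethyl group meets the alkene carbon with two hydrogens, and the sulfur of the chain meets the alkene carbon with the methylthio group.

What becomes of the multiple bonds? C2-C4 drops to a single bond. C1-N7 is drawn triple in the reactant and double in the product. Neither formal charge remains.

What is new in the product? The product `CS[C@@H:4]1[S:6][N:7]=[C:1](C(F)(F)F)[CH2:2]1` holds a five-membered ring of C1, C2, C4, S6 and N7. C4 now bears two sulfur atoms, S6 in the ring and that of the methylthio group outside it, and is a stereocentre. C1 bears the trifluoromethyl group beside C2 and N7.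

Barriers from the complex of the two partners, in electronic energy, in the gas phase, on geometries optimised at B3LYP-D3(BJ)/def2-SVP. The barriers here count from the complex to which the two molecules first bind: at B3LYP-D3(BJ)/def2-SVP it lies 8.2 kcal/mol below them, and from them the barrier would read -4.6 kcal/mol, a negative number. The depth of the complex is no sharp number here: in a double-zeta basis close partners borrow each other's basis functions, and that lowers both the complex and the transition state by a few kcal/mol against the separated molecules.

This step's barrier is 3.6 kcal/mol at B3LYP-D3(BJ)/def2-SVP and 3.7 kcal/mol at B3LYP-D3(BJ)/def2-TZVP: it moves by +0.1 kcal/mol. For that change the class's median is +0.7 kcal/mol over 667 steps computed alike; eight of ten lie between +0.1 kcal/mol and +1.1 kcal/mol; this step lies at the lower edge of that span. What to allow for on a next step of this class computed alike: 0.6 kcal/mol around the barrier at B3LYP-D3(BJ)/def2-SVP with the class's median added, as in eight of ten or more of these steps. For this step too the sum came within the allowance: 4.3 kcal/mol, 0.6 kcal/mol from its barrier at B3LYP-D3(BJ)/def2-TZVP; taken as it is, the barrier at B3LYP-D3(BJ)/def2-SVP misses that at B3LYP-D3(BJ)/def2-TZVP by 0.1 kcal/mol; this step is one of the 667 steps counted.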